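I look at the drawn structures. The diene is `[CH2:1]=[CH:2][C:6](=[CH2:8])C1CC1` in one member and `[CH2:1]=[CH:2][C:6](=[CH2:8])CC` in the other. The dienophile is `[CH2:9]=[C:4](Cl)C=O` in both. Its C4 carries the chlorine and the formyl group, and its C9 is a bare methylene end. The diene ends are C1 and C8. C1-C4 forms. C8-C9 forms. C2-C6 rises to a double bond. C1-C2 drops to a single bond. C6-C8 drops to a single bond. C4-C9 drops to a single bond.

Now I place the change. It is the group on C6: cyclopropyl in one member, ethyl in the other. C6 gains no new bond. It sits next to C8, an atom that does, and C2 lies between it and C1. In both members the reacting atoms form a ring of six atoms, exo, with the formyl group s-cis to the reacting double bond beside it.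

What would this swap do, from the structures alone? The forecaster reasoned that the group on C6 would act through the electrons it pushes into the diene. It thought an ethyl group would give a weak push. The forecaster argued that a cyclopropyl group would be the stronger donor, and that its ring bonds would pass density on to C8. That should shrink the gap between the diene's filled orbital and the dienophile. The forecaster expected part of this gain to go into the free diene as well. It expected the cyclopropyl member to have the lower barrier, and it guessed a figure for the gap.

Barriers are counted from the separated molecules; unless something else is named they are given in electronic energy, in the gas phase, at ωB97M-V/def2-TZVP//B3LYP-D3(BJ)/def2-SVP. On the direction, the blind forecast that the cyclopropyl member would have the lower barrier holds: the barrier in electronic energy above the separated molecules at ωB97M-V/def2-TZVP//B3LYP-D3(BJ)/def2-SVP in the gas phase for the cyclopropyl member, 14.2 kcal/mol, is lower than that for the ethyl member, 15.6 kcal/mol. The blind forecast of 1.2 kcal/mol for the gap by which the cyclopropyl member would lie below the other, both barriers taken in electronic energy above the separated molecules at ωB97M-V/def2-TZVP//B3LYP-D3(BJ)/def2-SVP in the gas phase, came out 0.2 kcal/mol too small, which counts as a hit. With the swap on C6, the barrier in electronic energy above the separated molecules at ωB97M-V/def2-TZVP//B3LYP-D3(BJ)/def2-SVP in the gas phase of the cyclopropyl member lies 1.4 kcal/mol below that of the ethyl member.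

Now I go to the transition states. The new bond at C8 stands next to the changed group, and I ask about C8-C9 and C1-C4 as a pair. The charges are IAO charges and the bond orders are of Wiberg's kind, in the IAO basis, at B3LYP-D3(BJ)/def2-SVP. C8-C9 is further along than C1-C4 at the transition state of the cyclopropyl member. Turning to ethyl, at the transition state of the ethyl member, C8-C9 is further along than C1-C4.

Next I take each bond's share of its change and the charges on C1, C8, C4 and C9. Set side by side, the two members are about the same in the share of its change in bond order that C1-C4 has made, the share of its change in bond order that C8-C9 has made, the charge on C1, the charge on C8, the charge on C4 and the charge on C9, all at the transition state. On the position along the path, the transition state is early in both members.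

I go on to the end of the step. The products are `O=C[C@]1(Cl)CC=C(C2CC2)CC1` and `CCC1=CC[C@@](Cl)(C=O)CC1`, each with a new six-membered carbon ring. For the energy of the whole step, the reaction energy in electronic energy between the separate, relaxed molecules of the two sides at ωB97M-V/def2-TZVP//B3LYP-D3(BJ)/def2-SVP in the gas phase for the ethyl member, -49.5 kcal/mol, and that for the cyclopropyl member, -49.7 kcal/mol, are about the same.

One more pair of barriers remains: the barrier in electronic energy above the separated molecules at B3LYP-D3(BJ)/def2-SVP in the gas phase for the cyclopropyl member, 5.5 kcal/mol, is lower than that for the ethyl member, 7.0 kcal/mol.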